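Let us put the step on the board: `COc1ccc([C:9](=[CH2:2])[CH2:4][O:5][C:7](SC)=[S:3])cc1>>COc1ccc([C:9]([CH2:2][S:3][C:7](SC)=[O:5])=[CH2:4])cc1`. The forecaster thought of the driving force first on seeing these structures. It reasoned that a carbon-oxygen double bond would replace a weaker carbon-sulfur double bond. The forecaster concluded that the step should be strongly exothermic.

Now we read the atoms off the left side. O5 links C4 to C7, S3 is double-bonded to C7, and C7 also holds the methylthio group. C2 is double-bonded to C9, and C9 also carries C4 and the para-methoxyphenyl ring. Counting from S3 through C7, O5, C4 and C9 to C2 gives a chain of six atoms, so its two ends can meet. Going to the right side, S3-C2 forms and O5-C4 breaks. C7-O5 rises to a double bond and S3-C7 drops to a single bond. C4-C9 rises to a double bond and C9-C2 drops to a single bond.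

The forecaster reasoned that so exothermic a step should have a transition state resembling the reactant. The forecaster judged that transition state early. O5-C4 was thought to be stretched only modestly. S3-C2 was thought to be still long. The forecaster assumed that the step would be accessible on gentle heating. It expected the para-methoxyaryl group to bring the barrier down a little further. The forecaster concluded with a figure for the barrier and one for each of the two lengths.

As drawn, from left to right, this step is a concerted [3,3] rearrangement of an O-allylic thiono compound to the S-allylic thiolo compound.

We go to the saddle point, where the reacting atoms form a ring of six atoms, and that ring is a chair. The calculation finds a single imaginary frequency of 381i cm-1 there, and the path has a single stage. Of the stretching of the two forming and breaking bonds in the imaginary mode, O5-C4 makes up 75%.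

We begin with the bond that breaks. The optimised structures have an O5-C4 distance of 1.44 Å at the reactant end of the path and an O5-C4 distance of 1.92 Å at the transition state. The forecast of 1.95 Å for O5-C4 was 0.03 Å too long, which counts as a hit.

Then comes the bond that forms. The optimised structures have an S3-C2 distance of 1.85 Å at the product end of the path and an S3-C2 distance of 2.61 Å at the transition state. The forecast of 2.55 Å for S3-C2 was 0.06 Å too short, which counts as a hit.

By bond order is meant the Wiberg bond order in the IAO basis, by charge the IAO charge, at B3LYP-D3(BJ)/def2-SVP. The two drawn changes come with a bond order of 0.29 for S3-C2 at the transition state and a bond order of 0.41 for O5-C4. Around C7 the saddle point has a bond order of 1.42 for C7-O5 and a bond order of 1.38 for S3-C7. Around C9 it has a bond order of 1.32 for C4-C9 and a bond order of 1.52 for C9-C2.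

Charges come next, with -0.29 e on O5 at the reactant end of the path beside -0.39 e on O5 at the transition state. At the carbon that receives sulfur we write -0.30 e on C2 at the reactant end of the path beside -0.21 e on C2 at the transition state.

How far have the bonds come? S3-C2 stands at 30% of its change in bond order, and O5-C4 stands at 55% of its change in bond order. The two forming and breaking bonds have made 42% of their change in bond order on average. The blind forecast that the transition state would be early does not hold: this is a central transition state.

We turn to the energies: energies are given in electronic energy at ωB97X-D/def2-SVP//B3LYP-D3(BJ)/def2-SVP in the gas phase, unless something else is named, and a barrier is counted from the reactant at its lowest located minimum. For the step as a whole, the calculation has a reaction energy in electronic energy between the separate, relaxed molecules of the two sides at ωB97X-D/def2-SVP//B3LYP-D3(BJ)/def2-SVP in the gas phase that comes to -12.6 kcal/mol.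

Before the height itself, we note what a surrounding medium does. Going from the gas phase to a conductor-like polarizable continuum model of acetonitrile at B3LYP-D3(BJ)/def2-SVP, in electronic energy, lowers the barrier, counted from the reactant at its lowest located minimum, by 2.0 kcal/mol. Going from the gas phase to a conductor-like polarizable continuum model of toluene at B3LYP-D3(BJ)/def2-SVP, in electronic energy, lowers the barrier, counted from the reactant at its lowest located minimum, by 1.1 kcal/mol.

How high is the barrier? On the geometries optimised at B3LYP-D3(BJ)/def2-SVP, the saddle point's and those of the minima on both sides, the barrier in electronic energy above the reactant at its lowest located minimum in the gas phase comes to 26.1 kcal/mol at B3LYP-D3(BJ)/def2-SVP, 31.7 kcal/mol at M06-2X/6-31G(d), 27.6 kcal/mol at PBE0-D3(BJ)/def2-TZVP, 30.4 kcal/mol at ωB97X-D/6-311+G(d,p) and 32.9 kcal/mol at ωB97X-D/def2-SVP. The blind forecast of 24.0 kcal/mol for the barrier in electronic energy above the reactant at its lowest located minimum at ωB97X-D/def2-SVP//B3LYP-D3(BJ)/def2-SVP in the gas phase was 8.9 kcal/mol too low.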